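`F[C:5]1=[CH:1][C@@H:7](c2ccccc2)[N:9]=[N:4][CH2:8]1`

Start with what hangs on the ring. C7 carries a phenyl group and one hydrogen, and it is bonded to N9 on one side and to C1 on the other. C8 is a plain methylene, bonded to N4 and to C5. C5 carries the fluorine and is joined by a double bond to C1, which bears only a hydrogen. N4 and N9 are joined to each other by a double bond and carry no hydrogen, so an azo unit bridges C7 and C8. The ring as drawn has six atoms.

Written out with its labels, the step is `F[C:5]1=[CH:1][C@@H:7](c2ccccc2)[N:9]=[N:4][CH2:8]1>>F[C:5](/[CH:1]=[CH:7]\c1ccccc1)=[CH2:8].[N:9]#[N:4]`.

The step drawn here, read from left to right, is a retro-Diels-Alder loss of dinitrogen from a 3,6-dihydropyridazine to a diene.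

Reading across the arrow, C7-N9 and C8-N4 break, and N4 and N9 leave the ring. C7-C1 rises to a double bond, C5-C8 rises to a double bond, N4-N9 rises to a triple bond, and C1-C5 drops to a single bond. The carbon part leaves as the diene `[CH2:8]=[C:5](F)/[CH:1]=[CH:7]\c1ccccc1`, the nitrogen part as `N#N`. That chain has the phenyl group on C7 at one end, the methylene carbon C8 at the other, and the fluorine on C5 next to that methylene. No bond of the phenyl ring and no bond to fluorine is among those that change.

The forecaster reasoned that the new triple bond and the conjugation of the diene with the phenyl group would give the step a large driving force. It concluded that the transition state should sit toward the reactant, with the ring opened only in part. The forecaster argued that the two breaking bonds would differ. Loosening C7-N9 should be helped by the phenyl group and by the neighbouring double bond, and the fluorine on C5 should give C8-N4 much weaker help. The forecaster expected C7-N9 to change before C8-N4. It expected both changes to belong to one continuous motion with a single transition state. It reasoned that the phenyl group and the fluorine should each make the ring opening somewhat cheaper. From that and the driving force the forecaster guessed its figure for the barrier.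

Now to the calculation. Energies are given in electronic energy at B3LYP-D3(BJ)/def2-SVP in the gas phase, unless something else is named, and a barrier is counted from the minimum at the reactant end of the path. Bond orders are Wiberg bond orders in the IAO basis and charges are IAO charges.

The two ring bonds to nitrogen are the ones to watch as the path leaves the reactant end. On the way up, at 26% of the stretch of the path in which the bonds change the electronic energy at B3LYP-D3(BJ)/def2-SVP in the gas phase is 8.9 kcal/mol above the minimum at the reactant end of the path, with C7-N9 at 1.86 Å (bond order 0.59), C8-N4 at 1.72 Å (0.70).

Where does the top of the climb sit? The transition state lies at 30% of the stretch of the path in which the bonds change.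

And how high is it? The top comes out as a 9.1 kcal/mol barrier in electronic energy above the minimum at the reactant end of the path at B3LYP-D3(BJ)/def2-SVP in the gas phase. Beside it stands a 13.0 kcal/mol barrier in electronic energy above the minimum at the reactant end of the path at ωB97M-V/def2-TZVP//B3LYP-D3(BJ)/def2-SVP in the gas phase.

The blind forecast of 27.0 kcal/mol for the barrier in electronic energy above the minimum at the reactant end of the path at B3LYP-D3(BJ)/def2-SVP in the gas phase came out 17.9 kcal/mol too high.

Concerning the place of the saddle point on the path, the blind forecast that the transition state would be early holds: judged by how far the bond changes have come, the transition state is early.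

Do the bonds go in one movement or in separate movements? The forecast that the path would run in one stage holds: along the path the bonds change in one stage.

And where along the path does each of the two ring bonds to nitrogen reach its midpoint? C7-N9 reaches half of its change at 35% of the stretch of the path in which the bonds change. C8-N4 reaches half of its change at 40% of that stretch.

On the sequence of those two bonds, the blind forecast that C7-N9 would change before C8-N4 along the path has the numbers leaning in its favour: they put C7-N9 ahead, though not by enough on every measure for a firm call.

For the last look, stay with the same two bonds and move to the far side of the stretch. Out there, at 99% of the stretch of the path in which the bonds change the electronic energy at B3LYP-D3(BJ)/def2-SVP in the gas phase is 23.6 kcal/mol below the minimum at the reactant end of the path, with C7-N9 at 2.51 Å (bond order 0.05), C8-N4 at 2.50 Å (0.06).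

At 99% of that stretch the path is not yet at its end: the energy there lies 11.9 kcal/mol above the minimum at the product end of the path.

The calculation gives a reaction energy in electronic energy between the minima at the two ends of the path at B3LYP-D3(BJ)/def2-SVP in the gas phase that comes to -35.5 kcal/mol.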